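Read the drawing first: `CC(=O)N(C)[C:1]1=[C:3](C(F)(F)F)[O:7][C:10](=[O:4])[C:6]1=[O:5]>>CC(=O)N(C)[C:1]([C:3](C(F)(F)F)=[O:7])=[C:6]=[O:5].[C-:10]#[O+:4]`. The left side is a five-membered ring made of C1, C3, O7, C10 and C6. C1 carries an amide nitrogen, and that nitrogen also holds a methyl group and an acetyl group. C3 carries the trifluoromethyl group and is joined to the ring oxygen O7. C1 and C3 share the ring double bond. C10 is a carbonyl carbon with O4 on it, flanked by O7 and C6, so it is the ester-type carbonyl of the ring. C6 is a second carbonyl carbon with O5 on it, sitting between C10 and C1. The two carbonyl carbons are directly bonded.

Now the right side, which has two species. C10 and O4 have left as carbon monoxide. Getting there takes two breaks: O7-C10 breaks and C10-C6 breaks. Nothing new forms between separate atoms, and the ring is gone. What remains is an open chain centred on C1. O7-C3 rises to a double bond, which makes C3 a ketone carbon bearing the trifluoromethyl group. C1-C3 drops to a single bond. C6-C1 rises to a double bond, and C1, C6 and O5 make up a ketene unit. The amide group stays on C1, with its own bonds as drawn.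

How high is the saddle point between the ring and the two fragments?

Energies are electronic, at B3LYP-D3(BJ)/def2-SVP; the barrier is counted from the minimum at the reactant end of the path; each number in a solvent rests on single points at the gas-phase geometries and is set against the gas phase; 0.5 kcal/mol or less counts as about the same. For this ring opening the calculation finds a barrier of 25.1 kcal/mol in the gas phase. Seven atoms carry the labels: the five ring atoms plus O4 and O5. With the conductor-like model, acetonitrile raises the barrier by 2.4 kcal/mol; toluene raises it by 1.3 kcal/mol. With SMD, acetonitrile raises the barrier by 3.7 kcal/mol; toluene raises it by 2.1 kcal/mol. Between the conductor-like model and SMD the barrier differs most for acetonitrile: by 1.3 kcal/mol, SMD's being the higher. The trifluoromethyl group stands on C3 on both sides of the arrow. Charges are IAO charges. The labelled atoms are the ring atoms C1, C3, O7, C10 and C6 with the carbonyl oxygens O4 and O5; at them O7-C10 and C10-C6 break, O7-C3 and C6-C1 rise to double bonds, C1-C3 drops to a single bond, C10-O4 rises to a triple bond, and C6-O5 is drawn double on both sides. Signs aside, the labelled atoms bear about as much charge at the transition state as at the reactant end of the path. In every 100 steps computed alike whose labelled atoms bear about as much charge, signs aside, at the transition state, acetonitrile in the conductor-like model lowers the barrier in 47, raises it in 18 and leaves it about the same in 35: this step belongs to the 18 with the higher barrier; in SMD acetonitrile raises this step's barrier.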